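`C[C:2](CC#N)([CH3:7])[N+:4](C)(C)[O-:5]`

Which bonds change in this step, how high is its barrier, and what margin belongs to a further step of its class? C2 bears a methyl group, a cyanomethyl group, the methyl carbon C7 and N4, and carries no hydrogen. N4 bears two methyl groups besides C2 and O5; as drawn it has a formal positive charge, and O5, bound to N4 alone, has a formal negative charge. H7 is one of the three hydrogens on C7. The step as drawn is `C[C:2](CC#N)([CH3:7])[N+:4](C)(C)[O-:5]>>C[C:2](CC#N)=[CH2:7].C[N:4](C)[OH:5]`. As drawn, from left to right, this step is a Cope elimination. The reactant `C[C:2]([CH3:7])(CC#N)[N+:4](C)(C)[O-:5]` is a single molecule, an amine oxide, and it gives two products. The H7-C7 bond breaks and the H7-O5 bond forms, which places a hydrogen from the methyl carbon on the oxide oxygen. In the same step the C2-N4 bond breaks, and the C7-C2 bond rises to a double bond. The alkene `[CH2:7]=[C:2](C)CC#N` has that new double bond, with C7 as a methylene end and C2 bearing the methyl and cyanomethyl groups. The hydroxylamine `C[N:4](C)[OH:5]` has O5 bearing the former H7, and N4 and O5 are neutral atoms in it. B3LYP-D3(BJ)/def2-SVP for energies, geometries and harmonic frequencies alike, an ideal gas at 298.15 K and 1 atm; in this class one molecule passes through the saddle point, and barriers count from the reactant at its lowest located minimum. Zero-point energy, thermal enthalpy and entropy all change on the way up; the first two changes, and minus the temperature times the third, make the electronic barrier a free energy of activation. This step has an electronic barrier of 17.3 kcal/mol; in free energy it stands at 13.2 kcal/mol: a correction of -4.1 kcal/mol. Taken alone the entropy term amounts to -0.4 kcal/mol; with one molecule, translation is kept and rotation nearly so, and what changes is vibration. Four in five of 86 counted steps of the class show a correction from -5.5 kcal/mol to -3.5 kcal/mol, median -4.5 kcal/mol; this step's correction lies inside that range. The electronic barrier of a further step, lowered by 4.5 kcal/mol, estimates the barrier in free energy; the margin, 1.0 kcal/mol, was enough for at least four in five counted steps. Checked on this step itself: 12.8 kcal/mol from the rule, 13.2 kcal/mol from the calculation, a distance of 0.4 kcal/mol, inside the margin. B3LYP-D3(BJ)/def2-SVP puts this step's electronic barrier too low: on the same geometries ωB97M-V/def2-TZVP gives 26.7 kcal/mol.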